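The drawing sets an imine, with a methyl group on its carbon, beside an aldehyde, with an amino-bearing methylene carbon next to its carbonyl carbon: `[H]/[N:3]=[CH:6]\C.N[CH2:2][CH:9]=O>>C[CH:6]([NH:3][CH:9]=O)[CH2:2]N`. In this step a carbon-carbon bond forms, a carbon-nitrogen bond forms, a carbon-carbon bond breaks and a carbon-nitrogen double bond becomes a single bond; the steps of its class, steps that start from two molecules, taken from a public data set and computed anew, all share this pattern of bonds between the same elements. Membership goes by the changing bonds and by which of them share an atom, not by what else the molecules bear; the largest member has 10 non-hydrogen atoms. One molecule is the small imine of two carbons. Its carbon C6 bears the methyl group and one hydrogen, and its nitrogen N3 bears one hydrogen. The other molecule is an amino aldehyde. Its aldehyde carbon C9 bears one hydrogen and a double-bonded oxygen, and its methylene carbon C2 bears two hydrogens and a primary amino group. The single bond C2-C9 joins these two carbons, and this is the bond that breaks, which parts the aminomethyl end from the aldehyde end. C6-C2 forms, joining the aminomethyl end to the imine carbon. N3-C9 forms, joining the aldehyde end to the imine nitrogen. C6-N3 drops to a single bond. At the saddle point the reacting atoms C2, C9, N3 and C6 form a ring of four atoms. The product is a formamide: N3 now bears C9, C6 and one hydrogen, while C6 now bears C2, N3, the methyl group and one hydrogen. The two barriers told here count from the separated molecules; in this class two molecules meet at the saddle point; all at B3LYP-D3(BJ)/def2-SVP, geometries and harmonic frequencies too, as ideal gases at 298.15 K and 1 atm each. From electronic to Gibbs free energy a barrier adds three changes: zero-point energy, thermal enthalpy, and entropy times minus the temperature. The electronic barrier of this step, 58.6 kcal/mol, becomes 72.1 kcal/mol in free energy: the correction amounts to +13.5 kcal/mol. By itself the entropy term is +13.2 kcal/mol: two molecules that moved freely are one unit at the saddle point, and that motion is now vibration. Four in five of 41 counted steps of the class show a correction from +12.0 kcal/mol to +14.2 kcal/mol, median +13.5 kcal/mol; this step's correction lies inside that range. For a further step of the class: its electronic barrier plus 13.5 kcal/mol, margin 1.5 kcal/mol: enough in at least four of five counted steps. Here: 72.1 kcal/mol by the sum, 72.1 kcal/mol by the calculation: 0.0 kcal/mol apart, inside the margin.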